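`[CoH:1]<-1(<-[CH2:2]=[CH:3]1Cn1c(=S)[nH]nc1-c1sccc1)(<-[C-:5]#[O+])(<-[P:4](c1ccccc1)(c1ccccc1)c1ccccc1)<-[C-]#[O+]`

Start with the organic partner: an allyl group on a ring nitrogen of a triazole thione, whose ring also carries a thiophene, and the alkene end of that allyl group, C2 and C3, sits side-on on Co1. Here is the step. `[CoH:1]<-1(<-[CH2:2]=[CH:3]1Cn1c(=S)[nH]nc1-c1sccc1)(<-[C-:5]#[O+])(<-[P:4](c1ccccc1)(c1ccccc1)c1ccccc1)<-[C-]#[O+]>>[Co:1](<-[P:4](c1ccccc1)(c1ccccc1)c1ccccc1)(<-[C-:5]#[O+])(<-[C-]#[O+])[C@@H:3](Cn1c(=S)[nH]nc1-c1cccs1)[CH3:2]`

As drawn, the step is an insertion of an alkene into a cobalt-hydrogen bond that gives the branched alkyl. What sits on the metal? The ligands of Co1 at the start include triphenylphosphine and two carbon monoxide ligands, and along with these Co1 carries H1 and the side-on alkene. Now read the product side of the drawing: C3 stays on Co1 as the alkyl carbon and is now a stereocentre, C2 has become a methyl group, and the ring system rides along unchanged. Which atoms move? C2-H1 forms while Co1-H1 and Co1-C2 turn into an agostic contact. At the end H1 and C2 are held by Co1 in an agostic contact that is not drawn. The origin of energies and geometries is a neural network potential, OrbMol v2; OrbMol v2 was fitted to ωB97M-V/def2-TZVPD, and a small network taught at that level on like steps corrected energies and geometries alike.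

Now take the questions the drawing leaves open. How does the alkene lie against the hydrogen? At the start the alkene lies across the line from Co1 to H1, and at the saddle point it is still partly turned. Where does the phosphine go? On Co1, P4 starts beside H1, and at the end it still stands beside H1. Which spin state applies? All three points were calculated with paired spins, as a singlet. Which alternatives were set aside? Forms with the ligands rearranged were not computed, and no other reactive group of the molecule was examined.

Follow the shape through the three points. What happens to the moving hydrogen? Co1-H1 is 1.46 Å at the outset, 1.49 Å at the top and 1.76 Å at the finish, and C2-H1 runs from 1.70 Å at the top to 1.16 Å at the finish. What about the alkene end that lets go of the metal? Co1-C2 reads 2.11 Å at the top, against 2.05 Å at the outset and 2.22 Å at the finish. And the alkene itself? At the top C3-C2 comes to 1.41 Å; it is 1.40 Å at the outset and 1.50 Å at the finish, and at the top Co1-C3 is 2.05 Å, at the finish 1.96 Å. Does a carbonyl ligand take part? At the outset Co1-C5 is 1.81 Å, at the top 1.77 Å, at the finish 1.76 Å. What angle do C3 and H1 make at the metal? At the top the angle C3-Co1-H1 comes to 87°.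

Gas-phase electronic energy is meant, measured from the first minimum. How much does the step cost? It takes a climb of 8.8 kcal/mol to the saddle point. A single initial conformer lies behind the barrier. And where does it end? The end lies 4.1 kcal/mol below the start, which leaves a return barrier of 12.9 kcal/mol. Keep one last point in view: zero-point energy is left out of the electronic energies, while a hydrogen moves in this step.

The calculation did not choose which carbon ends on cobalt; the drawing set it.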